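`CO[B:2](OC)[CH2:8][CH:4]=[CH2:6].c1coc([CH:1]=[O:9])n1`

I start with what is drawn. The boron reagent `[CH2:6]=[CH:4][CH2:8][B:2](OC)OC` meets an aldehyde. C1 is the carbonyl carbon, O9 the carbonyl oxygen, B2 the boron. C6 is the terminal alkene carbon, and C8 is the carbon on boron. C6-C1 and B2-O9 form, and C8-B2 breaks. The reacting atoms form a ring of six atoms, and the transition state is a boat in both members.

Now the change. The group that varies sits on C1 itself, an atom that gains a bond. In one member it is the oxazol-2-yl ring, in `[O:9]=[CH:1]c1ncco1`. In the other it is the difluoromethyl group, in `O=CC(F)F`. Nothing else differs.

Before any number I take up a blind forecast made from these structures. The forecaster reasoned that the difluoromethyl group would pull charge from C1 and ease the attack by C6. It thought that this aldehyde would have no conjugation to give up. The forecaster argued that the oxazol-2-yl ring would conjugate with the carbonyl and stabilise the starting aldehyde. It reasoned that this conjugation would be partly lost as C1 pyramidalizes. The forecaster expected the difluoromethyl member to have the lower barrier, and it guessed a size for the gap.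

Barriers are counted from the separated molecules; unless something else is named they are given in electronic energy, in the gas phase, at ωB97M-V/def2-TZVP//B3LYP-D3(BJ)/def2-SVP. As to the order of the two members, the blind forecast that the difluoromethyl member would have the lower barrier holds: the barrier in electronic energy above the separated molecules at ωB97M-V/def2-TZVP//B3LYP-D3(BJ)/def2-SVP in the gas phase for the oxazol-2-yl member, 10.9 kcal/mol, is higher than that for the difluoromethyl member, 9.0 kcal/mol. The blind forecast of 3.0 kcal/mol for the gap by which the difluoromethyl member would lie below the other, both barriers taken in electronic energy above the separated molecules at ωB97M-V/def2-TZVP//B3LYP-D3(BJ)/def2-SVP in the gas phase, came out 1.1 kcal/mol too large, which counts as a hit. Now the swap on C1 itself: the barrier in electronic energy above the separated molecules at ωB97M-V/def2-TZVP//B3LYP-D3(BJ)/def2-SVP in the gas phase of the oxazol-2-yl member lies 1.9 kcal/mol above that of the difluoromethyl member.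

I open each transition state and go bond by bond. The bond orders are of Wiberg's kind, in the IAO basis, at B3LYP-D3(BJ)/def2-SVP. I start at C1, where the group sits. The bond to ask about is C6-C1. The two members are about the same in the C6-C1 distance and the share of its change in bond order that C6-C1 has made, all at the transition state.

The next bond to ask about is B2-O9, at the other end of the carbonyl. B2-O9 at the transition state of the oxazol-2-yl member, 1.52 Å, is shorter than that bond at the transition state of the difluoromethyl member, 1.68 Å. The share of its change in bond order that B2-O9 has made at the transition state of the difluoromethyl member, 49%, is smaller than that at the transition state of the oxazol-2-yl member, 66%.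

Then comes C8-B2, the bond that breaks. The share of its change in bond order that C8-B2 has made at the transition state of the difluoromethyl member, 19%, is smaller than that at the transition state of the oxazol-2-yl member, 37%. C8-B2 at the transition state of the oxazol-2-yl member, 1.81 Å, is longer than that bond at the transition state of the difluoromethyl member, 1.70 Å.

Now I set each member's bonds against one another. At the transition state of the difluoromethyl member, B2-O9 is further along than C6-C1, and at the transition state of the difluoromethyl member, B2-O9 is further along than C8-B2. At the transition state of the oxazol-2-yl member, C6-C1 is less advanced than B2-O9, and B2-O9 is further along than C8-B2 at the transition state of the oxazol-2-yl member.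

I look on to where the step ends, at `C=CC[C@@H](OB(OC)OC)c1ncco1` and `C=CC[C@H](OB(OC)OC)C(F)F`. The reaction energy in electronic energy between the separate, relaxed molecules of the two sides at ωB97M-V/def2-TZVP//B3LYP-D3(BJ)/def2-SVP in the gas phase for the oxazol-2-yl member, -44.9 kcal/mol, is higher than that for the difluoromethyl member, -51.7 kcal/mol.

Does the C8-B2 distance at the transition state go along with the barrier?

In this pair the lower barrier in electronic energy above the separated molecules at ωB97M-V/def2-TZVP//B3LYP-D3(BJ)/def2-SVP in the gas phase goes with the shorter C8-B2 distance at the transition state.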